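`O=C/[CH:1]=[CH:2]/[CH2:9][N:3]=[N+:8]=[N-:5]`

N5-C1 to make, N3-C9 to break: those are the two bonds you have to find in `O=C/[CH:1]=[CH:2]/[CH2:9][N:3]=[N+:8]=[N-:5]>>O=C[C@H:1]([N:5]=[N+:8]=[N-:3])[CH:2]=[CH2:9]`. The step drawn here, read from left to right, is a [3,3]-sigmatropic shift of an allylic azide (Winstein rearrangement). What is the reactant? It is an open chain with an aldehyde group on C1, a double bond between C1 and C2, and a methylene carbon, C9, on C2. C9 carries the azide group through N3, and the chain of nitrogens runs N3, N8, N5, with N5 at the free end. Where does that free end bond? N5-C1 forms, at the carbon bearing the aldehyde group, while N3-C9 breaks. C9-C2 rises to a double bond and C2-C1 drops to a single bond. What do you have in the product? C1 now bears the azide group through N5, next to a vinyl group with C9 as its methylene end, and N3 is the free end of the azide group.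

The two barriers are taken from the reactant at its lowest located minimum; one level serves throughout, B3LYP-D3(BJ)/def2-SVP in the gas phase, for geometries and harmonic frequencies too; in this class one molecule passes through the saddle point. The zero-point energy is the vibrational energy left at absolute zero; the saddle point's share less the starting point's is added to the electronic barrier. This step's barrier goes from 28.0 kcal/mol in electronic energy to 26.9 kcal/mol with zero-point energy: by -1.1 kcal/mol. 71 of this class's steps give a median correction of -1.4 kcal/mol; their middle four fifths span -1.6 kcal/mol to -1.1 kcal/mol; the step told here lies at the upper end of that range. To estimate a further step of this class, take 1.4 kcal/mol off its electronic barrier and expect to be within 0.3 kcal/mol, as for at least four in five counted steps. Here: 26.6 kcal/mol with the median correction, 26.9 kcal/mol by the calculation: 0.3 kcal/mol apart, inside the margin.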